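How high is the barrier for this addition across a nitrogen-nitrogen double bond, and how close can a forecast from the structures alone come?

Let us take it in order and begin with what the forecaster could see. It saw the structures, the bonds that change, the level and the medium. What it lacked was every number of the calculation. In this step, partner A is `[NH3:1]`, which bears N1 and H1, and partner B is `[H]/[N:7]=[N:3]/C(=O)CN`, which bears N3 and N7. N3 carries the carbonyl group and N7 carries a hydrogen. N3-N1 and N7-H1 form, N1-H1 breaks, and N3-N7 drops to a single bond. The reacting atoms make a ring of four atoms at the transition state.

From there the forecaster had to reason its way forward. The forecaster reasoned that such a four-centred arrangement would be costly. The forecaster argued that H1 would have to travel on a bent path between N1 and N7. It expected the lone pair of N1 to reach N3 with poor overlap. The forecaster thought that the carbonyl group would help somewhat by making N3 a better electrophile. A barrier above the complex of the two partners was expected from weighing that help against the cost. For the geometry, the forecaster pictured H1 between the two nitrogens, slightly closer to N1. It expected N1-H1 to be stretched and N7-H1 to be the longer of the two. The forecaster concluded that the transition state would be central.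

Now we can turn to the calculation. What follows is electronic energy at ωB97M-V/def2-TZVP on geometries from B3LYP-D3(BJ)/def2-SVP in the gas phase wherever nothing else is named, with each barrier counted from the complex of the two partners. The optimised saddle point has a single imaginary frequency of 1208i cm-1. A first figure for the climb is a barrier of 37.0 kcal/mol in electronic energy above the separated molecules at B3LYP-D3(BJ)/def2-SVP in the gas phase. The main figure is a barrier of 44.4 kcal/mol in electronic energy above the complex of the two partners at ωB97M-V/def2-TZVP//B3LYP-D3(BJ)/def2-SVP in the gas phase. The blind forecast of 32.0 kcal/mol for the barrier in electronic energy above the complex of the two partners at ωB97M-V/def2-TZVP//B3LYP-D3(BJ)/def2-SVP in the gas phase was 12.4 kcal/mol too low. Once across the saddle, the step ends with a -8.7 kcal/mol reaction energy in electronic energy between the minima at the two ends of the path at ωB97M-V/def2-TZVP//B3LYP-D3(BJ)/def2-SVP in the gas phase.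

You may ask how the climb is paid for. The electronic distortion energy of partner A at B3LYP-D3(BJ)/def2-SVP in the gas phase, 14.5 kcal/mol, is smaller than that of partner B, 34.7 kcal/mol. Set against that cost is an electronic interaction energy of -12.3 kcal/mol between the two distorted partners at the transition state at B3LYP-D3(BJ)/def2-SVP in the gas phase.

Next, look at the geometry. The path opens with N1-H1 at 1.02 Å at the reactant end of the path and reaches N1-H1 at 1.16 Å at the transition state. The forecast of 1.22 Å for N1-H1 was 0.06 Å too long, which counts as a hit. On the receiving nitrogen, the saddle point has N7-H1 at 1.62 Å. The forecast of 1.38 Å for N7-H1 was 0.24 Å too short. The third bond in play shows N3-N1 at 1.47 Å, and the product end has N3-N1 at 1.40 Å at the product end of the path.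

Charge comes next. Charges are IAO charges and bond orders are Wiberg bond orders in the IAO basis, at B3LYP-D3(BJ)/def2-SVP. Partner A has given up 0.54 e of charge at the transition state, and partner B has taken up 0.54 e of charge at the transition state. The frontier orbitals belong beside that: the gap from the HOMO of partner A to the LUMO of partner B at B3LYP-D3(BJ)/def2-SVP, 4.6 eV, is smaller than the gap from the HOMO of partner B to the LUMO of partner A at B3LYP-D3(BJ)/def2-SVP, 7.7 eV. The reactant end has -0.71 e on N1 at the reactant end of the path, and the saddle point has -0.30 e on N1 at the transition state. The receiving nitrogen goes from -0.24 e on N7 at the reactant end of the path to -0.66 e on N7 at the transition state.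

Finally, how do the bonds move, and how far have they come? The path runs in one stage, and along the path N3-N1 changes before N7-H1. The saddle point has N3-N7 with a bond order of 1.03 at the transition state. N3-N1 has covered 93% of the way to its product bond order, while N7-H1 has covered 32% of the way to its product bond order, and N1-H1 has covered 36% of the way to its product bond order. On average the three forming and breaking bonds stand at 54% of their change in bond order. The blind forecast that the transition state would be central holds: the saddle point is central.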